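I start at the reactant end, with the two partners as drawn and nothing else on the table. The step is `CC/[N:6]=[N+:9](\C)[N-:1]C(C)=O.Cl[C:3]#[CH:4]>>CC[N:6]1[N:9](C)[N:1](C(C)=O)[CH:4]=[C:3]1Cl`. As drawn, from left to right, this step is a 1,3-dipolar cycloaddition of an azimine to an alkyne.

I take the three-nitrogen partner. N6 carries an ethyl group and is drawn with a double bond to N9. N9 carries a methyl group and the formal plus charge. N1 carries an acetyl group and the formal minus charge. N9 sits in the middle, bonded to both N6 and N1, so the chain reads N6, N9, N1.

Now the other partner. C3 carries the chlorine. C4 carries the hydrogen. C3 and C4 share a triple bond.

Now the bonds. I read the product side atom by atom. N6 is bonded to C3 there, so the ethyl-bearing nitrogen meets the chlorine-bearing carbon. N1 is bonded to C4, so the acetyl-bearing nitrogen meets the hydrogen-bearing carbon. Two bonds form: N6-C3 and N1-C4. The product ring has five atoms: N6, N9, N1, C4 and C3. N6-N9 drops to a single bond. C3-C4 is drawn as a double bond in the product. The formal charges are gone from the drawing. Every substituent stays on its atom. I am settled on this reading of the structures.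

I fix two conventions before I touch a number. Energies are given in electronic energy at B3LYP-D3(BJ)/def2-SVP in the gas phase, unless something else is named, and a barrier is counted from the complex of the two partners. By bond order is meant the Wiberg bond order in the IAO basis, by charge the IAO charge.

I look at the pairs N6 and C3, N1 and C4. In the calculation, 4% into the stretch of the path in which the bonds change, the electronic energy at B3LYP-D3(BJ)/def2-SVP in the gas phase stands at 5.3 kcal/mol above the complex of the two partners; N6-C3 is 2.59 Å long (bond order 0.07), N1-C4 is 2.55 Å long (0.07).

Where does the transition state lie? The transition state lies at 38% of the stretch of the path in which the bonds change.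

How high does it stand? The calculation finds a barrier of 11.1 kcal/mol in electronic energy above the complex of the two partners at B3LYP-D3(BJ)/def2-SVP in the gas phase. Beside it stands a barrier of 14.7 kcal/mol in electronic energy above the complex of the two partners at ωB97M-V/def2-TZVP//B3LYP-D3(BJ)/def2-SVP in the gas phase.

How far have the two forming bonds come at that point? The two forming bonds have made 27% of their change in bond order at the transition state, on average: by that measure (under 40% early, over 60% late) it is early; where it lies on the way, in per cent of the stretch, is another measure. Along the path the bonds change in one stage.

I go back to the pairs N6 and C3, N1 and C4. Next along the path, 49% into the stretch of the path in which the bonds change, the electronic energy at B3LYP-D3(BJ)/def2-SVP in the gas phase stands at 9.4 kcal/mol above the complex of the two partners; N6-C3 is 2.05 Å long (bond order 0.45), N1-C4 is 2.09 Å long (0.42).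

The point at 49% of that stretch is not the path's end: its energy stands 74.3 kcal/mol above the minimum at the product end of the path. Over the step the calculation gives a -64.9 kcal/mol reaction energy in electronic energy between the minima at the two ends of the path at B3LYP-D3(BJ)/def2-SVP in the gas phase.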